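The reactant `O/[N:1]=[N:5]/[CH:8]=[CH2:4]` is an open chain of four reacting atoms. N1 carries a hydroxyl group and is drawn with a double bond to N5. N5 is joined by a single bond to C8, a carbon with one hydrogen, and C8 is drawn with a double bond to C4, a terminal methylene carbon that bears nothing but hydrogens. In the product `O[N:1]1[N:5]=[CH:8][CH2:4]1` the two ends of the chain are joined, so a ring of four atoms is drawn, with the hydroxyl group still on N1. Reading the two drawings against each other gives the changes. C4-N1 forms. C8-C4 drops to a single bond, C8-N5 rises to a double bond, and N1-N5 drops to a single bond.

From the structures one would expect a ring closure of four pi electrons spread over four atoms. The forecaster reasoned that such closures pass over a single saddle point with no intermediate, so the path should run in one stage. The forecaster judged the small ring with its weakened nitrogen-nitrogen bond to be costly and the loss of conjugation in the chain to add to that cost, so the product should lie above the reactant. The forecaster inferred from this that the transition state would be late, with the ring close to complete. For the height of the barrier the forecaster thought of the all-carbon closure of the same kind as the reference. It reasoned that the two nitrogens and the hydroxyl group should take only a small amount off that value, because the twisting of the ends would still break the nitrogen-nitrogen pi bond.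

Now the path itself, from the reactant end to the product end. On conventions, what follows is electronic energy at B3LYP-D3(BJ)/def2-SVP in the gas phase wherever nothing else is named, with each barrier counted from the minimum at the reactant end of the path, and the bond orders are of Wiberg's kind, in the IAO basis. The thing to watch in the molecule is the gap between the methylene carbon and the hydroxyl-bearing nitrogen. On the way up, 27% into the stretch of the path in which the bonds change, the electronic energy at B3LYP-D3(BJ)/def2-SVP in the gas phase stands at 27.2 kcal/mol above the minimum at the reactant end of the path; C4-N1 is 2.25 Å long (bond order 0.23). The next question is where the top of the profile lies within this stretch: the transition state comes at 61% of the stretch of the path in which the bonds change. At that top the calculation finds a 39.5 kcal/mol barrier in electronic energy above the minimum at the reactant end of the path at B3LYP-D3(BJ)/def2-SVP in the gas phase. A single-point energy on the same geometry yields a 39.9 kcal/mol barrier in electronic energy above the minimum at the reactant end of the path at ωB97M-V/def2-TZVP//B3LYP-D3(BJ)/def2-SVP in the gas phase. Beyond the saddle point the same contact is the one to look at again: 76% into the stretch of the path in which the bonds change, the electronic energy at B3LYP-D3(BJ)/def2-SVP in the gas phase stands at 36.8 kcal/mol above the minimum at the reactant end of the path; C4-N1 is 1.81 Å long (bond order 0.77). As for the height, the blind forecast of 40.0 kcal/mol for the barrier in electronic energy above the minimum at the reactant end of the path at B3LYP-D3(BJ)/def2-SVP in the gas phase lies 0.5 kcal/mol over the calculated value and counts as a hit. The blind forecast that the transition state would be late holds: judged by how far the bond changes have come, the transition state is late. On the course of the bond changes, the forecast that the path would run in one stage holds: along the path the bonds change in one stage.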